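Which bonds change in this step? Here is the drawing: `[Pd:5]<-1([c:4]2ccccc2[NH:7]N2C(=O)[C@@H]3CCCC[C@@H]3C2=O)(<-[C:8]2N(c3c(C)cc(cc3C)C)C=CN2c2c(cc(C)cc2C)C)([Br:1])<-[CH:6](C(=O)[O:2]C)=[CH2:3]1>>[Pd:5]1([Br:1])(<-[c:4]2([CH2:3][C@H:6]1C(=O)[O:2]C)c(cccc2)[NH:7]N1C(=O)[C@H]2[C@@H](C1=O)CCCC2)<-[C:8]1N(C=CN1c1c(cc(cc1C)C)C)c1c(cc(C)cc1C)C`. In the drawing C4-C3 forms while Pd5-C3 breaks and Pd5-C4 loosens. What happens here is the shift of an aryl carbon from palladium to a bound alkene. What sits on the metal? The ligands on Pd5 at the start include a dimesityl imidazolylidene carbene and bromide. Pd5 also holds the aryl through C4 and the alkene through C6 and C3, and C6 carries a methyl ester. The structures and energies are those of a neural network potential, OrbMol v2. On Pd5, C4 lies opposite Br1 at the start and C6 opposite C8 at the end; rearranged forms were left out.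

The forecaster was given the drawing, the kind of step, the method and a note on the starting form, and no number. The forecaster reasoned that bromide, a weak partner, left the aryl firmly held, while the strongly donating carbene loosened the alkene and helped it slip over to the aryl. The ester made the alkene a good acceptor, and the aryl was taken to migrate to the unsubstituted end, C3, leaving palladium next to the ester, an easy polarity with little in the way. Against that, the forecaster weighed a neutral bromide complex, less electrophilic than a cationic one, along with mesityl groups and the neighbouring hydrazide crowding the aryl, though it judged that the move might relieve some of this. It reasoned that the aryl also had to tilt and that any contact from the nitrogen hydrogen to bromide might be strained, and from these together it expected a moderate barrier. The saddle point was pictured as tight, with the ipso carbon still on the metal and Pd5-C4 only modestly stretched. It judged that trading a carbon-carbon pi bond and a metal-aryl bond for a carbon-carbon sigma bond and a metal-alkyl bond was clearly downhill, with a weak side-on arene contact filling the vacant site.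

How far has the new bond come? At the outset C4-C3 is 2.64 Å, at the top 1.96 Å, at the finish 1.52 Å. On C4-C3 in the transition state the forecaster gave 2.04 Å, which is 0.08 Å too long. What of the aryl's hold on the metal? Pd5-C4 moves from 2.03 Å at the outset to 2.12 Å at the top, and on Pd5-C4 at the saddle the forecaster named 2.10 Å, which is 0.02 Å too short. And the alkene end? Pd5-C3 runs from 2.38 Å through 2.39 Å at the top to 2.72 Å. C6-C3 is 1.35 Å at the outset, 1.42 Å at the top and 1.52 Å at the finish. Pd5-C6 is 2.12 Å at the top and 2.06 Å at the finish. At the end C4 still fills a site on Pd5, and the drawing gives this looser hold as an arrow. What about the other ligands? Pd5-C8 passes from 2.03 Å at the outset to 2.07 Å at the top and to 2.13 Å at the finish. Pd5-Br1 is 2.53 Å at the outset, 2.48 Å at the top and 2.44 Å at the finish. H7 sits on the nitrogen attached to the aryl, and O2 is the methoxy oxygen of the ester. H7···O2 is 2.2 Å at the outset, 2.0 Å at the top and 2.0 Å at the finish.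

OrbMol v2 aims to copy ωB97M-V/def2-TZVPD; a small network taught at this level on like steps corrected its electronic energies. At the start the alkene already lies in the plane of the other ligands, and the cost of turning it from an upright form is not counted. Energies are gas-phase electronic energy, measured from the starting minimum, except where stated. The step costs an 11.1 kcal/mol barrier in electronic energy. One starting conformer underlies the barrier. The guess of 16.5 kcal/mol for the barrier in electronic energy was 5.4 kcal/mol too high. Your other figure is 11.6 kcal/mol as the free energy of activation at 298 K and one atmosphere (low modes treated after Grimme). The correction enters the electronic energy only, and the thermal terms are the potential's own. And the finish? The end lies 8.3 kcal/mol below the start in electronic energy, which leaves a return barrier of 19.4 kcal/mol in electronic energy. In free energy at 298 K the end lies at -6.6 kcal/mol against the start. The guess of -15.0 kcal/mol for end minus start in electronic energy ended up 6.7 kcal/mol too low.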